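Which groups sit on or next to the reacting atoms in `C/[N+:6]([CH2-:7])=[CH:8]/[C:10](C)=[O:4].C[C:9]#[CH:1]>>C[N:6]1[CH2:7][C:9](C)=[CH:1][C@H:8]1[C:10](C)=[O:4]`?

In the left-hand molecule, `[CH2-:7]/[N+:6](C)=[CH:8]\[C:10](C)=[O:4]`, C7 is a methylene end with two hydrogens and a formal negative charge. It is bonded to N6, which bears a formal positive charge and a methyl group. N6 is also double-bonded to C8. C8 carries one hydrogen and an acetyl group, whose carbonyl carbon C10 stands directly next to C8 and holds a methyl group and the double-bonded oxygen O4. In the right-hand molecule, `[CH:1]#[C:9]C`, a triple bond joins C9, which bears a methyl group, to C1, which bears a hydrogen.

The step drawn here, read from left to right, is a 1,3-dipolar cycloaddition of an azomethine ylide to an alkyne.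

Which atoms become joined? Two bonds form, C8-C1 and C7-C9, and no bond is drawn as breaking. The acetyl-bearing carbon of the ylide, C8, meets the hydrogen-bearing end of the alkyne, C1. The methylene end, C7, meets the methyl-bearing end, C9.

What does that make of the atoms? C8 is joined to C1, C1 to C9, C9 to C7, C7 to N6 and N6 back to C8, so a five-membered ring closes. That ring holds one nitrogen and four carbons.

What remains of the alkyne? C1-C9 is drawn as a triple bond on the left and as a double bond on the right. In the ring, C9 keeps its methyl group and C1 keeps its hydrogen.

What stands at the other ring atoms of the product, `C[C:10](=[O:4])[C@@H:8]1[CH:1]=[C:9](C)[CH2:7][N:6]1C`? N6 still bears its methyl group and now carries no formal charge, and neither does C7, which is a ring methylene between N6 and C9. C8 holds four different neighbours: its hydrogen, the acetyl group, N6 and C1. It is a stereocentre, and the product is drawn as one enantiomer.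

And the remaining bonds on the list of changes? N6-C8 drops from a double to a single bond; C8-C10, C10-O4 and C7-N6 are each drawn with the same bond order on both sides, so the drawn structures say nothing of them.

What shape does the transition state take? It has the carbonyl group C10-O4 turned s-cis to the reacting N6-C8 double bond.

At B3LYP-D3(BJ)/def2-SVP in the gas phase: electronic energies, counted from the complex of the two partners; a bond's progress is the share made of its change in Wiberg bond order between the path's two ends. 12.1 kcal/mol up to the saddle point, -58.0 kcal/mol from end to end of the path. At the saddle point C8-C1 measures 2.48 Å (bond order 0.21) and C7-C9 measures 2.28 Å (bond order 0.29).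

25%: so far, on the mean, the two forming bonds have come at the saddle point; over 123 steps of the class, computed alike, the median is 21%, and the middle eight tenths run from 15% to 23%: this step lies over the upper end of that span. Up to a reaction energy of -67.2 kcal/mol, their median, these steps make up the more downhill half, with saddle points at a median of 19%; the other half at 22%: in this class the bonds have come less far at the saddle points of the more downhill steps; this step is of the less downhill half. Beside two other classes computed alike, from the most downhill on, each with its median reaction energy and the median of how far the bonds have come at its saddle points: this step's own class, 123 steps: -67.2 kcal/mol, 21%; 657 steps of the kind a 1,3-dipolar cycloaddition of a diazo compound to an alkene: -23.3 kcal/mol, 34%; 67 steps of the kind a [1,7]-sigmatropic hydrogen shift: -3.7 kcal/mol, 49%. Within 6 points of the median of this step's class: there lie eight of ten or more of its steps, and so much a next step of the class has to allow for; less far the more downhill that next step is. At the more reliable ωB97M-V/def2-TZVP the median reaction energy for the 1,3-dipolar cycloaddition of a diazo compound to an alkene would be about -31 kcal/mol in place of -23.3 kcal/mol.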